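The ring in which the bonds change has five atoms at the transition state of this step: `CC(=O)[C:1]#[N+:7][O-:3].CO[C:2]#[C:5]C>>CO[c:2]1[o:3][n:7][c:1](C(C)=O)[c:5]1C`. Three of those atoms, C1, N7 and O3, come from the nitrile oxide on the left, and two, C2 and C5, come from the methoxy alkyne. I read the scheme the way I read any cycloaddition, one partner at a time. In the nitrile oxide, C1 carries the acetyl group and is triple-bonded to N7. N7 has a formal plus charge, and O3, at the end of the chain, has a formal minus charge. In the alkyne, C2 carries the methoxy group, C5 carries the methyl group, and a triple bond joins the two carbons. The pairing on the drawing is plain: C1 goes with C5, and O3 goes with C2. That makes two new bonds, C1-C5 and O3-C2, and no bond is drawn as broken. C1-N7 and C5-C2 are drawn as triple bonds on the left and as ring bonds on the right. What closes is a five-membered ring running O3, N7, C1, C5, C2 and back to O3. N7 and O3 carry no formal charge in the product as drawn. Now I can check where each group has landed. The methoxy group stands on C2, next to the ring oxygen O3. The acetyl group stands on C1, next to the ring nitrogen N7. The methyl group stands on C5, the ring carbon between C1 and C2. Every atom of both partners is kept, so two molecules give one and nothing leaves as a by-product.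

Each number in a solvent rests on single points at the gas-phase geometries, in electronic energy at B3LYP-D3(BJ)/def2-SVP, and is set against the gas phase; the barrier is counted from the complex of the two partners; up to 0.5 kcal/mol counts as about the same. For this ring closure the calculation gives a barrier of 13.8 kcal/mol in the gas phase. The saddle point in question is the one with the ring of C1, N7, O3, C2 and C5. In acetonitrile the conductor-like model lowers the barrier by 0.7 kcal/mol and SMD leaves it unchanged to the tenth of a kcal/mol: the second counts as about the same as in the gas phase. In toluene the conductor-like model lowers the barrier by 0.3 kcal/mol and SMD raises it by 0.3 kcal/mol: both count as about the same as in the gas phase. Between the two solvents in the conductor-like model the barrier differs by 0.4 kcal/mol, which counts as about the same. The acetyl group on C1 and the methoxy group on C2 are drawn intact on both sides of the arrow. The charges are IAO charges. The labelled atoms are C1, N7 and O3 of the nitrile oxide and C2 and C5 of the alkyne; C1-C5 and O3-C2 form at them, and the bonds whose order changes at them are C1-N7, N7-O3 and C5-C2. At the transition state the labelled atoms bear about as much charge, signs aside, as at the reactant end of the path. Of every 100 steps computed alike whose labelled atoms bear about as much charge, signs aside, at the transition state, acetonitrile in the conductor-like model lowers the barrier in 51, leaves it about the same in 33 and raises it in 16: this step is one of the 51 with the lower barrier; in SMD acetonitrile leaves this step's barrier about the same.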